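Which bonds have to be made and broken here? Read them off the labels in this reaction: `C[C@@:3]1(c2c(F)c(F)c(F)c(F)c2F)[CH:4]=[CH:1][O:6]1>>C/[C:3](c1c(F)c(F)c(F)c(F)c1F)=[CH:4]/[CH:1]=[O:6]`. The step drawn here, read from left to right, is a four-electron ring opening of a 2H-oxete. Start on the left: what are you looking at? It is a ring of four atoms, with C3, C4, C1 and O6 in that sequence and O6 joined back to C3. C3 is the saturated ring carbon, and it carries four different partners: O6, C4, a methyl group and a pentafluorophenyl ring. C3 is therefore a stereocentre, and the drawing gives it one definite configuration. What about the other ring atoms? C4 and C1 each bear one hydrogen and share the ring's double bond, while O6 has a single bond to C1 and a single bond to C3. The pentafluorophenyl ring is attached to C3 through its one carbon that has no fluorine, and the other five ring carbons each bear a fluorine atom. None of the bonds of that ring is among the ones that change. Now, how many bonds do change? Four. One of them breaks: O6-C3. No connection between two atoms is newly made. The other three keep their atoms and change their order: O6-C1 rises to a double bond, C4-C3 rises to a double bond, and C1-C4 drops to a single bond. What do you have on the right? An open chain: C1 is now an aldehyde carbon, and C3 bears the methyl group and the pentafluorophenyl ring on its new double bond to C4. Barriers from the reactant at its lowest located minimum, in electronic energy, in the gas phase, on geometries optimised at B3LYP-D3(BJ)/def2-SVP. From B3LYP-D3(BJ)/def2-SVP to B3LYP-D3(BJ)/def2-TZVP this step's barrier goes from 23.9 kcal/mol to 21.9 kcal/mol: by -2.0 kcal/mol. The 206 steps of its class computed alike show -1.8 kcal/mol in the median for that change, eight of ten between -2.4 kcal/mol and -1.3 kcal/mol: this step lies inside that span. A next step of this class computed alike: its barrier at B3LYP-D3(BJ)/def2-SVP plus the class's median, give or take 0.6 kcal/mol, is what to expect at B3LYP-D3(BJ)/def2-TZVP: it held in eight of ten or more of these steps. For this step the sum is 22.1 kcal/mol and the barrier at B3LYP-D3(BJ)/def2-TZVP 21.9 kcal/mol: 0.2 kcal/mol apart, within the allowance.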